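`c1ccc(C[N:5]=[N+:3]=[N-:7])cc1.FC(F)(F)[C:6]#[CH:2]>>FC(F)(F)[c:6]1[n:7][n:3][n:5](Cc2ccccc2)[cH:2]1`

`O=S(=O)(c1ccccc1)[N:5]=[N+:3]=[N-:7].FC(F)(F)[C:6]#[CH:2]>>O=S(=O)(c1ccccc1)[n:5]1[n:3][n:7][c:6](C(F)(F)F)[cH:2]1`

One class holds both reactions shown: taken from left to right as drawn, either one is a 1,3-dipolar cycloaddition of an azide to an alkyne.

Both reactions begin from one terminal alkyne, `[CH:2]#[C:6]C(F)(F)F`, whose triple bond joins C2, which carries hydrogen, to C6, which carries the trifluoromethyl group. On the left-hand side of the benzyl member this alkyne stands beside the azide `[N-:7]=[N+:3]=[N:5]Cc1ccccc1`, and on the left-hand side of the phenylsulfonyl member beside the azide `[N-:7]=[N+:3]=[N:5]S(=O)(=O)c1ccccc1`. In each azide the three nitrogen atoms form an unbranched chain, with N3 in the middle, N7 at the free end and N5 at the end that carries the group. The right-hand side of either member is one molecule, `FC(F)(F)[c:6]1[cH:2][n:5](Cc2ccccc2)[n:3][n:7]1` for the benzyl member and `O=S(=O)(c1ccccc1)[n:5]1[cH:2][c:6](C(F)(F)F)[n:7][n:3]1` for the phenylsulfonyl member, built on a five-membered ring of three nitrogen atoms and two carbon atoms. Two bonds are new on that side, the same two in both members: N5-C2 and N7-C6. They close the ring N5, N3, N7, C6, C2. No bond breaks as drawn: the triple bond C2-C6 of the left-hand side is a ring bond on the right-hand side, and N3-N7 is a ring bond as well. The one group that is changed is the substituent on N5: a benzyl group, bound through its methylene carbon, in the benzyl member, and a phenylsulfonyl group, bound through its sulfur atom, in the phenylsulfonyl member. On both sides it sits directly on N5, one of the atoms that takes a new bond: at the end of the azide chain on the left, on a ring nitrogen on the right.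

Which member has the lower, that is the more negative, reaction energy is said only for differences above 1.0 kcal/mol; the four numbers rest on the structures optimised in the gas phase; right-hand side less left-hand side, taken between the separate, relaxed molecules of the two sides: that is either member's reaction energy; the level B3LYP-D3(BJ)/def2-SVP and electronic energy are common to the four reaction energies. The benzyl member's reaction energy in the gas phase amounts to -81.1 kcal/mol, the phenylsulfonyl member's to -71.9 kcal/mol; the benzyl member's reaction energy is the lower of the two, by 9.2 kcal/mol. In a conductor-like polarizable continuum model of toluene the benzyl member shows a reaction energy of -82.0 kcal/mol, the phenylsulfonyl member one of -71.9 kcal/mol; the difference comes to 10.1 kcal/mol, and the lower value belongs to the benzyl member. The phenylsulfonyl member's reaction energy less the benzyl member's equals the energy of an exchange on paper, in which the phenylsulfonyl member's reaction runs forwards and the benzyl member's backwards. On going from the gas phase to the conductor-like model of toluene the reaction energy of the benzyl member shifts by -0.9 kcal/mol, the one of the phenylsulfonyl member by 0.0 kcal/mol; that takes the difference from +9.2 kcal/mol to +10.1 kcal/mol: a change of 0.9 kcal/mol. In this class, where 420 pairs of 327 reactions are counted, the median shift of a reaction energy is 0.6 kcal/mol in size, the median change of a difference 0.2 kcal/mol; eight in ten differences change by 0.6 kcal/mol or less; a lower member is named in the gas phase in 264 pairs; in the conductor-like model of toluene that member stays lower in 237, gives way in none, and the call is too close in 27; this pair was itself counted. Looking ahead to the next pair of this class, estimate the difference in the conductor-like model of toluene by the one in the gas phase; eight times out of ten the two lie within 0.6 kcal/mol; the lower member stays the lower in 237 of 264 pairs that can be ranked; for a single reaction energy the median shift is 0.6 kcal/mol, two times the difference's 0.2 kcal/mol or more; whether the continuum model is right in itself, these counts do not say. This pair's own difference changes by 0.9 kcal/mol between the two settings, outside the rule's 0.6 kcal/mol; in the gas phase as in the conductor-like model of toluene, the lower reaction energy belongs to the benzyl member.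

How often such an estimate holds was counted on some computed cases of the class; for further cases it may hold less often.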